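The forecaster had before it only the drawn structures, the bonds marked as changing, and the question asked. It had no energy, no length and no bond order from any calculation. The whole step is `[NH:7]=[CH2:9].[H]/N=[C:4](O)/[CH:2]=N/[H]>>[H]/N=[C:4](\O)[CH2:9][NH:7]/[CH:2]=N\[H]`.

Who are the two molecules? Partner A is `[H]/N=[C:4](O)/[CH:2]=N/[H]`, which bears C2 and C4, and partner B is `[CH2:9]=[NH:7]`, which bears N7 and C9. In partner A, C4 carries the hydroxyl group and one imine nitrogen, and C2 is the neighbouring imine carbon. Partner B is a bare carbon-nitrogen double bond.

What has to happen? As drawn, C4-C2 breaks. C9-C4 forms, and N7-C2 forms. The double bond of partner B is thereby slotted in between two carbons that were joined directly. The four reacting atoms make a ring of four atoms at the transition state.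

How high did the barrier look from the structures alone? The forecaster reasoned that a thermal exchange of a sigma bond and a pi bond across so small a ring should be among the least favourable passages open to an organic molecule. It thought that the groups on C4 would stabilise the carbon-carbon bond that has to go. The forecaster mistakenly saw no lone pair that could open another route with these same bonds, though N7 has one that can attack the imine carbon C2. It expected no polar help either, and it guessed its barrier on these grounds.

What of the two new bonds? The forecaster judged N7 to be the nucleophilic end of partner B and expected it to reach for C2, while C9 would take C4. It expected the bond to nitrogen to run somewhat ahead, so that N7-C2 should be the shorter of the two at the saddle point.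

Where along the path should the saddle point lie? The forecaster assumed that the bonds made and the bond given up would be of comparable strength. It concluded that the transition state should be central.

Now to the calculation, beginning with geometry. The optimised saddle point has a single imaginary frequency of 782i cm-1, and the path has a single stage. For the carbon-carbon contact it shows a C9-C4 distance of 2.18 Å at the transition state. The forecast of 2.15 Å for C9-C4 was 0.03 Å too short, which counts as a hit.

The nitrogen end comes next. Here the structure has an N7-C2 distance of 1.54 Å, to be set beside an N7-C2 distance of 1.39 Å at the product end of the path. On this length, the blind forecast of 2.00 Å for N7-C2 at the transition state was 0.46 Å too long.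

The bond that is given up has a C4-C2 distance of 1.50 Å at the reactant end of the path and a C4-C2 distance of 1.88 Å at the transition state.

How far has each bond come? A word on definitions: the charges are IAO charges and the bond orders are of Wiberg's kind, in the IAO basis, at B3LYP-D3(BJ)/def2-SVP. By that count, N7-C2 has made 74% of its change in bond order at the transition state, and C9-C4 has made 29% of its change in bond order. For the old bond, C4-C2 has made 46% of its change in bond order. Over all of them, the three forming and breaking bonds have made 50% of their change in bond order on average. As to the place of the saddle point, the blind forecast that the transition state would be central holds: the transition state is central.

What does reaching this geometry cost each partner? First the convention: barriers are counted from the complex of the two partners; unless something else is named they are given in electronic energy, in the gas phase, at ωB97M-V/def2-TZVP//B3LYP-D3(BJ)/def2-SVP. Bending the two molecules into their shapes at the saddle point is an unequal matter, for the electronic distortion energy of partner B at B3LYP-D3(BJ)/def2-SVP in the gas phase, 7.2 kcal/mol, is smaller than that of partner A, 89.7 kcal/mol. Against this stands an electronic interaction energy of -28.1 kcal/mol between the two distorted partners at the transition state at B3LYP-D3(BJ)/def2-SVP in the gas phase.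

Does charge move between them? In the computed structure partner B has given up 0.19 e of charge at the transition state.

What lies at the other end? The path closes with a reaction energy of -19.0 kcal/mol in electronic energy between the minima at the two ends of the path at ωB97M-V/def2-TZVP//B3LYP-D3(BJ)/def2-SVP in the gas phase.

How high, then, is the climb? Counted from the free molecules, the calculation gives a 68.9 kcal/mol barrier in electronic energy above the separated molecules at B3LYP-D3(BJ)/def2-SVP in the gas phase. From the complex it comes out as an 80.9 kcal/mol barrier in electronic energy above the complex of the two partners at ωB97M-V/def2-TZVP//B3LYP-D3(BJ)/def2-SVP in the gas phase. The blind forecast of 55.0 kcal/mol for the barrier in electronic energy above the complex of the two partners at ωB97M-V/def2-TZVP//B3LYP-D3(BJ)/def2-SVP in the gas phase was 25.9 kcal/mol too low.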